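Look at which groups sit where in this reaction: `CC(=O)/[CH:7]=[N+:3](\C)[CH2-:1].C[C:6](CO)=[CH2:2]>>CC(=O)[C@H:7]1[N:3](C)[CH2:1][C@:6](C)(CO)[CH2:2]1`. In the left-hand partner, C7 carries an acetyl group and one hydrogen, N3 carries a methyl group and the formal positive charge, and C1 is a methylene end with the formal negative charge. In the right-hand partner, C2 is the methylene end of the double bond, and C6 carries a methyl group and a hydroxymethyl group. The drawing pairs the ends: C2 joins C7, the carbon with the acetyl group, and C6, the carbon with two substituents, joins C1. Two bonds form, C7-C2 and C1-C6, and C2-C6 and N3-C7 each drop to a single bond. The product is a five-membered ring of C7, N3, C1, C6 and C2, with the acetyl group on C7 and the methyl and hydroxymethyl groups both on C6.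

The step drawn here, read from left to right, is a 1,3-dipolar cycloaddition of an azomethine ylide to an alkene.

The optimised saddle point has the endo shape, with the acetyl carbonyl group s-cis to the reacting N3-C7 double bond. For someone planning this step, two plain questions are open. How high is the barrier at the level of the geometries? How far does that number differ at other levels on the same structures?

The saddle point and the minima on both sides were optimised at B3LYP-D3(BJ)/def2-SVP, and every other level named here is a single point on those geometries. To keep the bookkeeping clear, here the level is B3LYP-D3(BJ)/def2-SVP in the gas phase, energies are told in electronic energy and a barrier is measured from the separated molecules, save where something else is named.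

The calculation has a barrier that comes to 2.3 kcal/mol in electronic energy above the separated molecules at B3LYP-D3(BJ)/def2-SVP in the gas phase. For the whole step, from the two partners to the ring, the computed figure is a reaction energy of -55.9 kcal/mol in electronic energy between the separate, relaxed molecules of the two sides at B3LYP-D3(BJ)/def2-SVP in the gas phase.

Next comes a barrier that comes to 6.2 kcal/mol in electronic energy above the separated molecules at M06-2X/def2-TZVP//B3LYP-D3(BJ)/def2-SVP in the gas phase. From B3LYP-D3(BJ)/def2-SVP to M06-2X/def2-TZVP//B3LYP-D3(BJ)/def2-SVP the barrier, counted from the separated molecules, rises by 3.9 kcal/mol; both barriers are in electronic energy in the gas phase. The whole step stands at a reaction energy of -56.5 kcal/mol in electronic energy between the separate, relaxed molecules of the two sides at M06-2X/def2-TZVP//B3LYP-D3(BJ)/def2-SVP in the gas phase.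

From B3LYP-D3(BJ)/def2-SVP to PBE0-D3(BJ)/def2-SVP//B3LYP-D3(BJ)/def2-SVP the barrier, counted from the separated molecules, moves by 1.0 kcal/mol: the two values count as about the same; both barriers are in electronic energy in the gas phase. For the whole step, this single point puts down a reaction energy of -65.9 kcal/mol in electronic energy between the separate, relaxed molecules of the two sides at PBE0-D3(BJ)/def2-SVP//B3LYP-D3(BJ)/def2-SVP in the gas phase. For the climb itself the calculation reports a barrier that comes to 1.3 kcal/mol in electronic energy above the separated molecules at PBE0-D3(BJ)/def2-SVP//B3LYP-D3(BJ)/def2-SVP in the gas phase, alongside a barrier that comes to 6.1 kcal/mol in electronic energy above the complex of the two partners at PBE0-D3(BJ)/def2-SVP//B3LYP-D3(BJ)/def2-SVP in the gas phase. The depth of the complex is no sharp number here: in a double-zeta basis close partners borrow each other's basis functions, and that lowers both the complex and the transition state by a few kcal/mol against the separated molecules.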